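The two bonds at issue in `C[SiH2:3][CH2:2]/[CH:7]=[CH:4]/c1ccccc1>>C[SiH2:3][C@@H:4](c1ccccc1)[CH:7]=[CH2:2]` are Si3-C2, which breaks, and Si3-C4, which forms. As drawn, from left to right, this step is a 1,3-silyl shift of an allylsilane. Silicon carries a methyl group and two hydrogens, and it keeps all three throughout. C2 is a methylene end in the reactant, and C4 bears the phenyl group. C7 stands between these two carbons and stays bonded to both: C2-C7 rises to a double bond and C7-C4 drops to a single bond. The silicon group therefore moves from one end of a three-carbon chain to the other.

Two measures follow the bonds in this discussion, length and bond order. By bond order is meant the Wiberg bond order in the IAO basis, by charge the IAO charge, at B3LYP-D3(BJ)/def2-SVP. The drawing leaves several questions open. Does silicon release one carbon and take up the other in one movement, or in separate stages? How far has each bond come at the saddle point, and where does that point lie between reactant and product?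

The optimised saddle point has lengths of 2.36 Å for Si3-C4 and 2.43 Å for Si3-C2 at the transition state, against Si3-C2 at 1.91 Å at the reactant end of the path and Si3-C4 at 1.92 Å at the product end of the path. Its two bonds at silicon carry a bond order of 0.24 for Si3-C4 at the transition state and a bond order of 0.20 for Si3-C2. Within the carbon chain, the same structure has a bond order of 1.33 for C2-C7 and a bond order of 1.22 for C7-C4. In terms of progress, Si3-C4 has covered 27% of the way to its product bond order, and Si3-C2 has covered 79% of the way to its product bond order. Along the path Si3-C4 lags behind Si3-C2, and along the path the bonds change in one stage. Over the two bonds at silicon, the two forming and breaking bonds have made 53% of their change in bond order on average at the transition state; this is a central transition state.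

What happens to the charge on the two carbons between which silicon travels? The carbon it departs from has a charge of -0.51 e on C2 at the reactant end of the path and a charge of -0.42 e on C2 at the transition state. The carbon it arrives at has a charge of -0.15 e on C4 at the reactant end of the path and a charge of -0.26 e on C4 at the transition state.

How high is the climb to this structure, and where does the step end? Read every energy as free energy (low modes after Grimme, 1 M) at ωB97M-V/def2-TZVP on geometries from B3LYP-D3(BJ)/def2-SVP in the gas phase unless the sentence names something else, and every barrier as measured from the minimum at the reactant end of the path. The calculation gives a barrier of 46.2 kcal/mol at ωB97M-V/def2-TZVP//B3LYP-D3(BJ)/def2-SVP in the gas phase, in free energy (low modes after Grimme, 1 M), above the minimum at the reactant end of the path. The step closes with a 4.4 kcal/mol reaction energy at ωB97M-V/def2-TZVP//B3LYP-D3(BJ)/def2-SVP in the gas phase, in free energy (low modes after Grimme, 1 M), between the minima at the two ends of the path.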